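`C#[C:6][CH2:2][N:8](N)C(=C)C`

Three groups sit on N8 in the reactant: an amino group, the methylene carbon C2, and an isopropenyl group joined through its central carbon, which also bears a methyl group and a double bond to a methylene end. C2 carries two hydrogens and C6, the inner carbon of a terminal alkyne. With labels on the reacting atoms, the step is `C#[C:6][CH2:2][N:8](N)C(=C)C>>C#[C:6][N@+:8](N)(C(=C)C)[CH2-:2]`.

This step is classed by the bonds that change in it: a carbon-nitrogen bond forms and a carbon-carbon bond breaks; the other members are steps that start from one molecule, taken from two public data sets and computed anew, that share this pattern. Of a structure only the changing bonds, and which of them have an atom in common, decide on membership; 10 non-hydrogen atoms is the largest member's size.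

Which bonds change, and where do they meet? C2-C6 breaks and N8-C6 forms. The two bonds meet at C6. In the reactant, N8 and C6 stand one atom apart, with C2 between them.

What does C6 bear on each side of the step? In the reactant its neighbours are C2 and the terminal alkyne carbon, the latter joined to it by the triple bond. In the product, N8 takes the place of C2.

What is new in the product? N8 now bears the ethynyl group as a fourth substituent and carries a formal positive charge. C2 is a methylene end with a formal negative charge, and N8 is its one neighbour among the heavy atoms.

In this class one molecule passes through the saddle point; level, geometries and harmonic frequencies: B3LYP-D3(BJ)/def2-SVP, gas phase; both barriers count from the minimum at the reactant end of the path. The zero-point energy is the vibrational energy left at absolute zero; the saddle point's share less the starting point's is added to the electronic barrier. A correction of -2.6 kcal/mol leads from this step's barrier of 93.3 kcal/mol in electronic energy to 90.7 kcal/mol with zero-point energy. 250 of this class's steps give a median correction of -2.1 kcal/mol; their middle four fifths span -3.1 kcal/mol to -1.7 kcal/mol; the step told here lies inside that range. On a further step of the class take 2.1 kcal/mol off the electronic barrier and keep a margin of 1.0 kcal/mol: that held in at least four of five counted steps. On this step the rule predicts 91.2 kcal/mol, the calculation finds 90.7 kcal/mol, 0.5 kcal/mol away, inside the margin.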